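One bond has to form and two have to break in `C=C(O)[C:7](=O)[C:5](=[O:8])[N:9](C)N>>[O+:8]#[C-:5].C=C(O)[C:7](=O)[N:9](C)N`: N9-C7 forms, C7-C5 breaks and N9-C5 breaks. The C5-O8 link is drawn double on the left and triple on the right, where C5 and O8 leave as carbon monoxide, `[C-:5]#[O+:8]`. Reading it as someone who plans syntheses, I see two carbonyl groups side by side in the starting material, at C7 and C5. C5 carries the nitrogen N9, and N9 bears a methyl group and an amino group. On its other side, C7 carries a carbon with a hydroxyl group and a methylene end. The methylene end, the hydroxyl group and the oxygen on C7 are untouched in the drawing. In the product, N9 is bonded directly to C7. So one carbon with its oxygen has to come out from between two neighbours, and those neighbours have to join up.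

What does that cost at the top of the path? Does the whole step take in energy or give it back? And when the same structures are read at other levels, how far does each number move? The saddle point and the minima on both sides were optimised at B3LYP-D3(BJ)/def2-SVP. At the saddle point, three of the four labelled atoms form a ring, and a bond that changes lies outside it. Every other level here is a single-point energy on those structures.

For the numbers that come, barriers are counted from the minimum at the reactant end of the path; unless something else is named they are given in electronic energy, in the gas phase, at B3LYP-D3(BJ)/def2-SVP. To get across, the step has to clear a 62.1 kcal/mol barrier in electronic energy above the minimum at the reactant end of the path at B3LYP-D3(BJ)/def2-SVP in the gas phase. For the step as a whole, the calculation has a reaction energy in electronic energy between the minima at the two ends of the path at B3LYP-D3(BJ)/def2-SVP in the gas phase that comes to 7.3 kcal/mol.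

Now take the same structures to M06-2X/def2-TZVP. The saddle point now stands at a 62.8 kcal/mol barrier in electronic energy above the minimum at the reactant end of the path at M06-2X/def2-TZVP//B3LYP-D3(BJ)/def2-SVP in the gas phase. The step as a whole comes with a reaction energy in electronic energy between the minima at the two ends of the path at M06-2X/def2-TZVP//B3LYP-D3(BJ)/def2-SVP in the gas phase that comes to 2.5 kcal/mol. In direct terms, set against B3LYP-D3(BJ)/def2-SVP, M06-2X/def2-TZVP//B3LYP-D3(BJ)/def2-SVP moves the barrier, counted from the minimum at the reactant end of the path, by 0.6 kcal/mol, which counts as about the same, both in electronic energy in the gas phase.

The remaining level is ωB97M-V/def2-TZVP. Here the step has to clear a 61.9 kcal/mol barrier in electronic energy above the minimum at the reactant end of the path at ωB97M-V/def2-TZVP//B3LYP-D3(BJ)/def2-SVP in the gas phase. The two ends of the step are separated by a reaction energy in electronic energy between the minima at the two ends of the path at ωB97M-V/def2-TZVP//B3LYP-D3(BJ)/def2-SVP in the gas phase that comes to 1.8 kcal/mol. Set against B3LYP-D3(BJ)/def2-SVP, ωB97M-V/def2-TZVP//B3LYP-D3(BJ)/def2-SVP moves the barrier, counted from the minimum at the reactant end of the path, by 0.3 kcal/mol, which counts as about the same, both in electronic energy in the gas phase.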